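`CO[C:3]1=[C:8](C(F)(F)F)[CH2:6][O:1][C:9](=O)[CH2:5]1`

A methoxy group on C3, a trifluoromethyl group on C8, and a ring double bond joining these two carbons: that is what stands on and next to the reacting atoms in `CO[C:3]1=[C:8](C(F)(F)F)[CH2:6][O:1][C:9](=O)[CH2:5]1>>CO[C:3]([C:8](C(F)(F)F)=[CH2:6])=[CH2:5].O=[C:9]=[O:1]`. The step drawn here, read from left to right, is a retro-hetero-Diels-Alder loss of carbon dioxide from a 3,6-dihydro-2-pyranone to a diene.

The reactant `CO[C:3]1=[C:8](C(F)(F)F)[CH2:6][O:1][C:9](=O)[CH2:5]1` is a six-membered ring of five carbons and one oxygen, running C3, C8, C6, O1, C9, C5 and back to C3. C6 is a methylene carbon with C8 on one side and the ring oxygen O1 on the other. C5 is a second methylene carbon, and it stands between C3 and C9. C9 is the carbonyl carbon: it carries a second oxygen outside the ring by a double bond and is joined to O1 by a single bond, so an ester link runs through the ring from C6 by way of O1 to C9.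

Two bonds break, C5-C9 and C6-O1, so the ring opens at two places and falls into two molecules. C5-C3 rises to a double bond, as do C8-C6 and O1-C9, while C3-C8 drops to a single bond. The new molecules are the open-chain diene `[CH2:5]=[C:3](OC)[C:8](=[CH2:6])C(F)(F)F`, with methylene ends at C5 and C6, and carbon dioxide, `O=[C:9]=[O:1]`, in which C9 bears two double bonds to oxygen.

Counted from the reactant at its lowest located minimum: electronic energies, gas phase, geometries from B3LYP-D3(BJ)/def2-SVP throughout. Between B3LYP/def2-SVP and B3LYP-D3(BJ)/def2-SVP this step's barrier moves by -1.2 kcal/mol: from 31.6 kcal/mol to 30.4 kcal/mol. For that change the class's median is -1.0 kcal/mol over 476 steps computed alike; eight of ten lie between -1.7 kcal/mol and -0.1 kcal/mol; this step lies inside that span. Add the class's median to a barrier at B3LYP/def2-SVP: in eight of ten or more of these steps the sum lay within 0.9 kcal/mol of the barrier at B3LYP-D3(BJ)/def2-SVP; on a next step of the class allow for as much. On this step itself 31.6 kcal/mol with the median added gives 30.6 kcal/mol, 0.2 kcal/mol from the 30.4 kcal/mol at B3LYP-D3(BJ)/def2-SVP: within that allowance.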